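`[N-:5]=[N+:7]=[O:9].C[C:3]#[C:4]c1cccnc1`

Two bonds have to be made, O9-C4 and N5-C3, in `[N-:5]=[N+:7]=[O:9].C[C:3]#[C:4]c1cccnc1>>C[c:3]1[n:5][n:7][o:9][c:4]1-c1cccnc1`. Take the drawing atom by atom and trust nothing beyond it. N5, N7 and O9 form an open chain of three atoms, with a formal negative charge on N5 and a formal positive charge on N7. C3 and C4 are the two carbons of the triple bond; C3 carries the methyl group and C4 carries the pyridine ring. The labels fix which end of the chain goes to which carbon: O9 is to be joined to C4, and N5 is to be joined to C3. With both new bonds in place, C3, N5, N7, O9 and C4 make up a ring of five atoms, and that ring stands on the right of the arrow. O9-N7 and N7-N5 are drawn double on the left, and C4-C3 is drawn triple; the right shows each of them inside the ring. As drawn, from left to right, this step is a 1,3-dipolar cycloaddition of nitrous oxide to an alkyne.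

A drawing says which atoms are joined. It carries no distance and no energy, so those have to come from the calculation, and they need a convention before anyone quotes them. The setting, unless another is named: electronic energy, B3LYP-D3(BJ)/def2-SVP, the gas phase, with a barrier measured from the complex of the two partners. The bond orders are of Wiberg's kind, in the IAO basis.

Start with the two pairs of atoms that must meet. How far apart do O9 and C4 stand, and N5 and C3, near the start of the stretch in which the bonds change? At 1% of the stretch of the path in which the bonds change, the electronic energy at B3LYP-D3(BJ)/def2-SVP in the gas phase is 19.3 kcal/mol above the complex of the two partners, with O9-C4 at 2.45 Å (bond order 0.06), N5-C3 at 2.38 Å (0.07).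

A sceptic wants the saddle point located, and located on that same stretch. Where does the transition state lie? 31% of the stretch of the path in which the bonds change lies before the transition state. How far has the making of the new bonds gone at that saddle point? At the transition state the two forming bonds stand, on average, at 26% of their change in bond order; under 40% counts as early and over 60% as late, so it is early; the per cent of the stretch measures something else, the place on the way.

And how high does it stand? The calculation gives a barrier that comes to 28.7 kcal/mol above the complex of the two partners, in electronic energy at B3LYP-D3(BJ)/def2-SVP in the gas phase. Beside it stands a barrier that comes to 32.8 kcal/mol above the complex of the two partners, in electronic energy at ωB97M-V/def2-TZVP//B3LYP-D3(BJ)/def2-SVP in the gas phase.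

The path runs in one stage.

Back to the same atoms on the far side of the barrier: what do O9-C4 and N5-C3 look like once the energy has passed below the complex? At 97% of the stretch of the path in which the bonds change, the electronic energy at B3LYP-D3(BJ)/def2-SVP in the gas phase is 26.1 kcal/mol below the complex of the two partners, with O9-C4 at 1.45 Å (bond order 1.03), N5-C3 at 1.40 Å (1.19). The point at 97% of that stretch is not the path's end: its energy stands 12.8 kcal/mol above the minimum at the product end of the path. The step has a -38.9 kcal/mol reaction energy between the minima at the two ends of the path, in electronic energy at B3LYP-D3(BJ)/def2-SVP in the gas phase.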